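I read the drawing before any energy. In `C[N-:8][N+:2]#[C:1]C(F)(F)F` the carbon C1 carries a trifluoromethyl group, N2 stands between C1 and N8 with a formal plus charge, and N8 carries a methyl group and a formal minus charge. In `C[C:5](c1cccs1)=[O:9]` the carbonyl carbon C5 carries a methyl group and a thiophene ring, and O9 is the carbonyl oxygen. The whole reaction as drawn is `C[N-:8][N+:2]#[C:1]C(F)(F)F.C[C:5](c1cccs1)=[O:9]>>C[N:8]1[N:2]=[C:1](C(F)(F)F)[O:9][C@@:5]1(C)c1cccs1`. As drawn, from left to right, this step is a 1,3-dipolar cycloaddition of a nitrile imine to a carbonyl group.

Two bonds form, C1-O9 and N8-C5. So the carbon with the trifluoromethyl group takes up the oxygen, and the nitrogen with the methyl group takes up the carbonyl carbon. O9-C5 drops to a single bond. C1-N2 is drawn triple on the left and double on the right. The product, `C[N:8]1[N:2]=[C:1](C(F)(F)F)[O:9][C@@:5]1(C)c1cccs1`, has a ring of five atoms. That ring runs N8, N2, C1, O9, C5. C5 has three neighbours in the carbonyl partner and four in the ring compound, with the methyl group and the thiophene ring still on it. The formal charges on N2 and N8 are gone from the drawing of the product.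

Now for the numbers. The setting, unless another is named: electronic energy, B3LYP-D3(BJ)/def2-SVP, the gas phase, with a barrier measured from the complex of the two partners. By bond order is meant the Wiberg bond order in the IAO basis. The path has a single stage.

Where does the transition state lie? The transition state lies at 36% of the stretch of the path in which the bonds change. The atoms to watch are C1 with O9 and N8 with C5, and at 36% of the stretch of the path in which the bonds change, the electronic energy at B3LYP-D3(BJ)/def2-SVP in the gas phase is 13.7 kcal/mol above the complex of the two partners, with C1-O9 at 1.94 Å (bond order 0.32), N8-C5 at 2.33 Å (0.20).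

How high is the barrier for a chemist planning this ring closure? The calculation gives a barrier of 13.7 kcal/mol at B3LYP-D3(BJ)/def2-SVP in the gas phase, in electronic energy, above the complex of the two partners. Alongside it stands a barrier of 15.8 kcal/mol at ωB97M-V/def2-TZVP//B3LYP-D3(BJ)/def2-SVP in the gas phase, in electronic energy, above the complex of the two partners.

How far have the two forming bonds come at the transition state? At the transition state the two forming bonds stand, on average, at 26% of their change in bond order; under 40% counts as early and over 60% as late, so it is early; the per cent of the stretch measures something else, the place on the way.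

Back to the same four atoms, C1, O9, N8 and C5, in the ring as it closes: at 99% of the stretch of the path in which the bonds change, the electronic energy at B3LYP-D3(BJ)/def2-SVP in the gas phase is 23.5 kcal/mol below the complex of the two partners, with C1-O9 at 1.38 Å (bond order 0.99), N8-C5 at 1.59 Å (0.87). From the point at 99% of that stretch the energy has 14.3 kcal/mol yet to fall to the minimum at the product end of the path. The step as a whole has a reaction energy of -37.8 kcal/mol at B3LYP-D3(BJ)/def2-SVP in the gas phase, in electronic energy, between the minima at the two ends of the path. With the geometries unchanged, a better level, ωB97M-V/def2-TZVP, gives this step a reaction energy of -47.1 kcal/mol.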